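`COC(=O)[C:9](C#N)=[N+:7]=[N-:5].NC(=O)[CH:8]=[CH2:6]`

Let us start with the ring of reacting atoms at the saddle point: five of them, C9, N7 and N5 from one molecule, C8 and C6 from the other. On the board we have `COC(=O)[C:9](C#N)=[N+:7]=[N-:5]`, where C9 carries a methyl ester group and a cyano group and N5 is the terminal nitrogen with the formal negative charge. Beside it stands `NC(=O)[CH:8]=[CH2:6]`, whose C8 bears the primary amide group while C6 is the plain methylene end.

We read the product, `COC(=O)[C@@:9]1(C#N)[N:7]=[N:5][C@H:8](C(N)=O)[CH2:6]1`, against these two. C9-C6 forms and N5-C8 forms, two new bonds. C9-N7 drops to a single bond, and C6-C8 drops to a single bond as well. N7 and N5 are drawn with a double bond between them in the product, and both formal charges are gone.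

Now we come to the energies, and we fix our convention once: the level is B3LYP-D3(BJ)/def2-SVP in the gas phase and the energies are given in electronic energy, unless something else is named; a barrier is counted from the separated molecules. All structures we use, the saddle point and the minima on both sides of it, were optimised at that level; each other level is a single point on them.

How high is the barrier at the geometry's own level, and what do the other two levels give for the same step? For the climb we have this: on the geometries optimised at B3LYP-D3(BJ)/def2-SVP, the saddle point's and those of the minima on both sides, the barrier in electronic energy above the separated molecules in the gas phase comes to 13.2 kcal/mol at B3LYP-D3(BJ)/def2-SVP, 19.5 kcal/mol at M06-2X/def2-TZVP and 17.0 kcal/mol at ωB97X-D/def2-SVP.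

What does the step give back once the ring is closed? At the geometry's own level we find a reaction energy of -25.8 kcal/mol in electronic energy between the separate, relaxed molecules of the two sides at B3LYP-D3(BJ)/def2-SVP in the gas phase. Next we write down a reaction energy of -26.5 kcal/mol in electronic energy between the separate, relaxed molecules of the two sides at M06-2X/def2-TZVP//B3LYP-D3(BJ)/def2-SVP in the gas phase. The third entry in this column is a reaction energy of -32.3 kcal/mol in electronic energy between the separate, relaxed molecules of the two sides at ωB97X-D/def2-SVP//B3LYP-D3(BJ)/def2-SVP in the gas phase.

Then we turn to the shifts of the barrier, in the same order of levels. We note that, set against B3LYP-D3(BJ)/def2-SVP, M06-2X/def2-TZVP//B3LYP-D3(BJ)/def2-SVP raises the barrier, counted from the separated molecules, by 6.3 kcal/mol, both in electronic energy in the gas phase. And for the remaining level, set against B3LYP-D3(BJ)/def2-SVP, ωB97X-D/def2-SVP//B3LYP-D3(BJ)/def2-SVP raises the barrier, counted from the separated molecules, by 3.8 kcal/mol, both in electronic energy in the gas phase.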